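The bonds to be made and broken in `C=C/[CH:2]=[C:3](/[C:4](=C)O)[NH2:9]>>C=C[CH:2]([C:4](=C)O)[C-:3]=[NH2+:9]` both end at C4: C4-C2 forms and C4-C3 breaks. What is called its class here: steps of two public data sets, computed anew, whose bonds form, break and change in order between the same elements and in the same pattern as this one's. The reactant `C=C/[CH:2]=[C:3](\[NH2:9])[C:4](=C)O` is an open chain of six carbon atoms with three carbon-carbon double bonds, and C3-C2 is the one in the middle of the chain. It carries no formal charges. C2 bears one hydrogen atom and a vinyl group. C3 bears no hydrogen atom; its substituents are the amino group, attached through N9, and C4. C4 bears a hydroxyl group and is joined by a double bond to a terminal methylene group, so this end of the chain is an enol. The unit that migrates is C4 with its hydroxyl and methylene groups, and it passes from C3 to the neighbouring C2. No bond inside that unit is made or broken. Both sides of the reaction hold the same atoms, so the step is an isomerisation of one molecule. Two further bonds change in order: C3-C2 drops to a single bond and C3-N9 rises to a double bond. At the saddle point, three of the four labelled atoms form a ring, and C3-N9 lies outside it. What is new in the product `C=C[CH:2]([C-:3]=[NH2+:9])[C:4](=C)O` is the C4-C2 bond, which makes C2 a saturated carbon bearing its hydrogen atom, the vinyl group, C4 and C3. C3, bonded to C2 and N9 alone, carries a formal negative charge, and N9, which keeps its two hydrogen atoms, carries a formal positive charge. The geometries come from B3LYP-D3(BJ)/def2-SVP; the barriers, electronic energies in the gas phase, count from the minimum at the reactant end of the path. The barrier of this step: 72.5 kcal/mol at B3LYP/def2-SVP; 72.1 kcal/mol at B3LYP-D3(BJ)/def2-SVP; the move, -0.4 kcal/mol. The class's own record, 116 steps computed alike: a median move of -0.1 kcal/mol, eight of ten from -0.6 kcal/mol to +0.3 kcal/mol: this step lies inside that span. A small median move, -0.1 kcal/mol: what counts on a next step of this class computed alike is the allowance, 0.5 kcal/mol around the barrier at B3LYP/def2-SVP with the median added: it held in eight of ten or more of these steps. On this step itself 72.5 kcal/mol with the median added gives 72.4 kcal/mol, 0.3 kcal/mol from the 72.1 kcal/mol at B3LYP-D3(BJ)/def2-SVP: within that allowance; with nothing added the two barriers lie 0.4 kcal/mol apart; this step is one of the 116 steps counted.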